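Here is the problem as it is set. We have `CC(C)(N)[N:1]=[C:8]=O.C=[CH:5]C>>C=[C:5](C)[C:8](=O)[NH:1]C(C)(C)N`, and we want to know how high the barrier is and how long C8-C5, N1-H5 and C5-H5 are at the transition state. The convention for the answer is this: unless something else is named, an energy here is an electronic energy at B3LYP-D3/TZVP in the gas phase, and a barrier is counted from the separate reactants, each as the data set optimised it on its own. Bond orders and charges are ours, at B3LYP-D3(BJ)/def2-SVP on the geometries of the RGD1 data set; the energies are that set's own, at B3LYP-D3/TZVP; the set assigned the saddle point to this reaction with a trained classifier, and it reports no path followed from it at a DFT level.

Let us read the structures. One reactant is the isocyanate `CC(C)(N)[N:1]=[C:8]=O`, where N1 carries the carbon with two methyl groups and an amino group, and C8 sits between N1 and the oxygen. The other reactant is propene, `C=[CH:5]C`, where C5 is the inner alkene carbon, bearing the methyl group and H5. In the product `C=[C:5](C)[C:8](=O)[NH:1]C(C)(C)N` the alkene double bond is drawn where it was, C5 is attached to the carbonyl carbon C8, and the former H5 sits on N1. So C8-C5 forms, N1-H5 forms, and C5-H5 breaks. The double bond drawn between N1 and C8 in the isocyanate is drawn single in the amide. The reacting atoms C5, H5, N1 and C8 make a ring of four atoms at the saddle point.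

What would we say with no computer at hand? The forecaster reasoned that the hydrogen is squeezed into a tight ring while the same carbon makes its new bond. It thought that the vinylic bond to hydrogen is strong and unpolarized, and that C5 is a poor nucleophile toward C8. The forecaster judged that the electrophilic C8 and the basic N1 give some polar help, and that the release of energy on amide formation would only slightly ease the climb. A high barrier was therefore expected. For the geometry, the forecaster pictured the hydrogen motion running ahead, so that C5-H5 should be considerably stretched and C8-C5 should remain long.

Now the height. For this case the calculation gives a barrier in electronic energy at B3LYP-D3/TZVP in the gas phase (above the separate reactants, each as the data set optimised it on its own) that comes to 60.5 kcal/mol. On that height: the blind forecast of 48.0 kcal/mol for the barrier in electronic energy at B3LYP-D3/TZVP in the gas phase (above the separate reactants, each as the data set optimised it on its own) came out 12.5 kcal/mol too low. Comparing the two sides, the calculation gives a reaction energy in electronic energy at B3LYP-D3/TZVP in the gas phase (between the molecules of the two sides, each as the data set optimised it on its own) that comes to -14.7 kcal/mol. For the way back it gives a 75.2 kcal/mol reverse barrier in electronic energy at B3LYP-D3/TZVP in the gas phase (above the product as the data set optimised it on its own).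

Next, the shape of the four-membered ring. The calculated saddle point shows 1.76 Å for C8-C5 and 1.50 Å for N1-H5 and 1.26 Å for C5-H5 at the transition state. On the carbon-carbon distance: the forecast of 2.10 Å for C8-C5 came out 0.34 Å too long. On the distance from carbon to hydrogen: the forecast of 1.40 Å for C5-H5 came out 0.14 Å too long, which counts as a hit.

How far has each bond come in that one picture? A word on the measure we use: the bond orders are of Wiberg's kind, in the IAO basis and the charges are IAO charges, at B3LYP-D3(BJ)/def2-SVP on the data set's geometries. On the new carbon-carbon bond, C8-C5 has made 61% of its change in bond order at the transition state, and on the bond to nitrogen, N1-H5 has made 31% of its change in bond order. On the breaking bond, C5-H5 has made 50% of its change in bond order. So the forecaster's guess that the hydrogen motion would run ahead did not hold. For the two forming bonds we can write on the board that at the transition state, N1-H5 is less advanced than C8-C5. The isocyanate's own linkage appears as N1-C8 with a bond order of 1.51 at the transition state. Across the set, the three forming and breaking bonds have made 47% of their change in bond order on average, and the transition state is central.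

Where does the charge sit in the ring? The calculation puts -0.15 e on C5 at the transition state and 0.28 e on H5. On the isocyanate side it puts -0.46 e on N1 and 0.43 e on C8.

Answer: a barrier of 60.5 kcal/mol in electronic energy at B3LYP-D3/TZVP in the gas phase (above the separate reactants, each as the data set optimised it on its own); C8-C5 at 1.76 Å and N1-H5 at 1.50 Å and C5-H5 at 1.26 Å at the transition state.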